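The question is how high the barrier of the step `C[S:3]Cc1ccc(F)cc1.C[CH2:4][Br:6]>>C[S@+:3](Cc1ccc(F)cc1)[CH2:4]C.[Br-:6]` is, and in which kind of energy and from which starting point that height is counted.

On the left, S3 carries a methyl group and a methylene group, and that methylene leads to a benzene ring with a fluorine para to it. C4 is a methylene carbon with a methyl group on it and Br6 as its other substituent. Both molecules are drawn neutral. On the right, S3 bears a positive charge and three carbon groups, and Br6 stands alone as bromide. S3-C4 forms and C4-Br6 breaks.

As drawn, from left to right, this step is a bimolecular alkylation of a sulfide by an alkyl halide to a sulfonium salt.

From the structures one would expect a single barrier for this step. The forecaster reasoned that sulfur should be a soft nucleophile well matched to a primary bromide. It thought that the methylene next to the ring should keep the ring's pull on S3 slight. The forecaster assumed that bromide should be a good leaving group. The forecaster judged that the new sulfur-carbon bond should be weaker than the lost carbon-bromine bond. It reasoned that solvation of the two ions should compensate for that. It expected the products to lie above the separated reactants.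

What the calculation finds comes next, and it needs a convention. The level is ωB97M-V/def2-TZVP//B3LYP-D3(BJ)/ma-def2-SVP (with p functions on hydrogen) in a conductor-like polarizable continuum model of acetonitrile and the energies are given in electronic energy, unless something else is named; a barrier is counted from the separated molecules; the geometries were optimised in that medium too. The step has a barrier in electronic energy above the separated molecules at ωB97M-V/def2-TZVP//B3LYP-D3(BJ)/ma-def2-SVP (with p functions on hydrogen) in a conductor-like polarizable continuum model of acetonitrile that comes to 18.1 kcal/mol. The blind forecast of 22.0 kcal/mol for the barrier in electronic energy above the separated molecules at ωB97M-V/def2-TZVP//B3LYP-D3(BJ)/ma-def2-SVP (with p functions on hydrogen) in a conductor-like polarizable continuum model of acetonitrile came out 3.9 kcal/mol too high.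

Now the kind of energy, taken one term at a time, with the electronic barrier as the base. Going from electronic energy to electronic energy with zero-point energy at B3LYP-D3(BJ)/ma-def2-SVP (with p functions on hydrogen) in a conductor-like polarizable continuum model of acetonitrile moves the barrier, counted from the separated molecules, by 0.1 kcal/mol, which counts as about the same. Next, going from electronic energy to enthalpy at B3LYP-D3(BJ)/ma-def2-SVP (with p functions on hydrogen) in a conductor-like polarizable continuum model of acetonitrile moves the barrier, counted from the separated molecules, by 0.5 kcal/mol, which counts as about the same. For the free energy, going from electronic energy to free energy (harmonic, 1 atm) at B3LYP-D3(BJ)/ma-def2-SVP (with p functions on hydrogen) in a conductor-like polarizable continuum model of acetonitrile raises the barrier, counted from the separated molecules, by 11.0 kcal/mol.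

The treatment of low modes after Grimme gives each vibration an entropy between that of a harmonic oscillator and that of a free rotor, closer to the rotor the softer the vibration, while zero-point energy and enthalpy stay harmonic. That treatment brings a barrier in free energy (low modes after Grimme, 1 atm) above the separated molecules at ωB97M-V/def2-TZVP//B3LYP-D3(BJ)/ma-def2-SVP (with p functions on hydrogen) in a conductor-like polarizable continuum model of acetonitrile that comes to 30.5 kcal/mol.

The last choice is the standard state. In the harmonic treatment, going from electronic energy to free energy (harmonic, 1 M) at B3LYP-D3(BJ)/ma-def2-SVP (with p functions on hydrogen) in a conductor-like polarizable continuum model of acetonitrile raises the barrier, counted from the separated molecules, by 9.1 kcal/mol. With the low modes after Grimme, the other standard state gives a barrier in free energy (low modes after Grimme, 1 M) above the separated molecules at ωB97M-V/def2-TZVP//B3LYP-D3(BJ)/ma-def2-SVP (with p functions on hydrogen) in a conductor-like polarizable continuum model of acetonitrile that comes to 28.6 kcal/mol.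

All of these barriers start from the separated molecules. The other starting point is the minimum at the reactant end of the path, where the two partners form a complex. From that minimum the step shows a barrier in electronic energy above the complex of the two partners at ωB97M-V/def2-TZVP//B3LYP-D3(BJ)/ma-def2-SVP (with p functions on hydrogen) in a conductor-like polarizable continuum model of acetonitrile that comes to 23.1 kcal/mol. In the free energy with low modes after Grimme, that zero gives a barrier in free energy (low modes after Grimme, 1 atm) above the complex of the two partners at ωB97M-V/def2-TZVP//B3LYP-D3(BJ)/ma-def2-SVP (with p functions on hydrogen) in a conductor-like polarizable continuum model of acetonitrile that comes to 22.8 kcal/mol.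

The distance between the two zeros can also be stated directly. Counted from the complex of the two partners the barrier in electronic energy at B3LYP-D3(BJ)/ma-def2-SVP (with p functions on hydrogen) in a conductor-like polarizable continuum model of acetonitrile is 5.7 kcal/mol higher than counted from the separated molecules. One caution: in a basis of this size each partner borrows the other's basis functions once the two are close, which lowers the complex and the transition state by a few kcal/mol against the separated molecules (basis-set superposition).

One question remains: where the step leads. The step has a reaction energy of -7.0 kcal/mol in electronic energy between the separate, relaxed molecules of the two sides at ωB97M-V/def2-TZVP//B3LYP-D3(BJ)/ma-def2-SVP (with p functions on hydrogen) in a conductor-like polarizable continuum model of acetonitrile. As to the products, the blind forecast of 4.0 kcal/mol for the reaction energy in electronic energy between the separate, relaxed molecules of the two sides at ωB97M-V/def2-TZVP//B3LYP-D3(BJ)/ma-def2-SVP (with p functions on hydrogen) in a conductor-like polarizable continuum model of acetonitrile came out 11.0 kcal/mol too high. The path ends with a reaction energy of -8.2 kcal/mol in electronic energy between the minima at the two ends of the path at ωB97M-V/def2-TZVP//B3LYP-D3(BJ)/ma-def2-SVP (with p functions on hydrogen) in a conductor-like polarizable continuum model of acetonitrile. The same path shows a reaction energy of -8.1 kcal/mol in electronic energy between the minima at the two ends of the path at B3LYP-D3(BJ)/ma-def2-SVP (with p functions on hydrogen) in a conductor-like polarizable continuum model of acetonitrile.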